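Look with me at what the drawing offers: `[Cl:9][C:7][Cl:4].COc1cccc(C(C)(C)[C:3]#[CH:1])c1>>COc1cccc(C(C)(C)[C:3]2=[CH:1][C@:7]2([Cl:9])[Cl:4])c1`. What sits at the reacting atoms? On one side stands `[Cl:9][C:7][Cl:4]`, a carbon, C7, with two chlorine atoms, Cl9 and Cl4, as its only substituents. On the other side stands `[CH:1]#[C:3]C(C)(C)c1cccc(OC)c1`, whose triple bond joins C1 and C3. The step drawn here, read from left to right, is an addition of a singlet carbene to an alkyne (a cyclopropene forms).

Which end of that triple bond carries what? C1 is the terminal carbon and bears one hydrogen. C3 bears a saturated carbon with two methyl groups, and that same saturated carbon also holds a benzene ring. Where is the methoxy group on this ring? It stands meta to the saturated carbon, with one ring carbon between the two substituents. You can also read off the distance from the reacting atoms: the saturated carbon lies between C3 and the benzene ring, and the methoxy group sits out on the ring.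

Now, which bonds change? Two bonds form, C7-C1 and C7-C3, and they share the atom C7. C1-C3, a triple bond in the alkyne, is a double bond in the product. Cl9-C7 and C7-Cl4 are drawn as single bonds on both sides of the arrow.

What is new in the product? A three-membered ring of C1, C3 and C7. C7 now bears two ring bonds and its two chlorines, C1 its hydrogen, and C3 the saturated carbon with its methyl groups and benzene ring.

The geometries come from B3LYP-D3(BJ)/def2-SVP; the barriers, electronic energies in the gas phase, count from the complex of the two partners. The two molecules first bind to a complex that lies 4.9 kcal/mol below them at M06-2X/def2-TZVP; from the separated molecules the saddle point stands at 1.2 kcal/mol: the barriers here count from the complex, where the climb starts. +0.8 kcal/mol: by so much this step's barrier moves from M06-2X/def2-TZVP, 6.1 kcal/mol, to ωB97M-V/def2-TZVP, 6.9 kcal/mol. Over 111 steps of the class, computed alike, that change has a median of +0.9 kcal/mol; its middle eight tenths run from +0.4 kcal/mol to +1.6 kcal/mol: this step lies inside that span. Add the class's median to a barrier at M06-2X/def2-TZVP: in eight of ten or more of these steps the sum lay within 0.7 kcal/mol of the barrier at ωB97M-V/def2-TZVP; on a next step of the class allow for as much. This step's own sum, 7.0 kcal/mol, misses its barrier at ωB97M-V/def2-TZVP by 0.1 kcal/mol: within the allowance; without the median added the miss is 0.8 kcal/mol; this step is one of the 111 steps counted.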